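`Clc1cccc(-c2cccc[c:9]2[N+:4]#[C-:6])c1`

Which bonds have to be made and broken among C9, N4 and C6 in `Clc1cccc(-c2cccc[c:9]2[N+:4]#[C-:6])c1>>Clc1cccc(-c2cccc[c:9]2[C:6]#[N:4])c1`?

The step drawn here, read from left to right, is a rearrangement of an isocyanide to a nitrile.

The two sides of the arrow settle that question. C9-C6 forms and C9-N4 breaks. One bond forms and one breaks, and both belong to C9, the ring carbon that stays in place in the drawing while its partner changes from N4 to C6. The carbon-nitrogen triple bond is drawn on both sides and keeps its two atoms.

What, then, is the reactant? It consists of two benzene rings joined by one carbon-carbon single bond. One ring carries the isocyano group at C9, and the other carries a chlorine atom. In this group N4 stands between C9 and C6, with a formal positive charge on N4 and a formal negative charge on C6. C6 is the terminal atom and is bonded to N4 alone.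

What is the product? The same two rings, joined in the same way, now carry a cyano group at C9. The two atoms of the group have changed places in the chain. C6 stands between C9 and N4, N4 is the terminal atom, and neither carries a formal charge. Both sides hold the same atoms, and both are neutral molecules.

Which groups sit at the reacting atoms? C9 belongs to a six-membered ring. One of its two ring neighbours carries a hydrogen atom. The other carries the second benzene ring, so the aryl group stands ortho to the reacting group, on the carbon right beside C9.

Where is the chlorine? It sits on the second ring, meta to the link between the rings. Three carbon atoms lie between C9 and the carbon that bears it.

And N4 and C6 themselves? Neither bears a substituent or a hydrogen atom. Their only bonds, as drawn, are to each other and to C9.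

How far have the bonds C9-C6 and C9-N4 come at the saddle point between these two structures?

How far a bond has come means the share that it has made of its change in Wiberg bond order between the path's two ends; energies are electronic, at B3LYP-D3(BJ)/def2-SVP, in the gas phase, counted from the minimum at the reactant end of the path. 42.2 kcal/mol up to the saddle point, -19.4 kcal/mol from end to end of the path. The saddle point in numbers: C9-C6 1.64 Å (bond order 0.69) and C9-N4 1.79 Å (bond order 0.45). On the mean the two forming and breaking bonds have come 61% of their way at the saddle point; the 195 steps of its class computed alike show a median of 61%, eight of ten between 53% and 62%: this step lies at that median. Three classes, computed alike and ordered by their median reaction energies, each with that median and, behind it, the median of how far the bonds have come at its saddle points: a 1,3-dipolar cycloaddition of an azomethine ylide to an alkyne, 123 steps: -67.2 kcal/mol, 21%; this step's class, 195 steps: -19.3 kcal/mol, 61%; a 1,3-shift of a silyl group from nitrogen to oxygen, 46 steps: +9.2 kcal/mol, 51%.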